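`O=[N+]([O-])c1cccc(C[S:2][O:5][CH2:1][C:9]#[CH:4])c1`

C4-S2 has to form and C1-O5 has to break in the reaction `O=[N+]([O-])c1cccc(C[S:2][O:5][CH2:1][C:9]#[CH:4])c1>>O=[N+]([O-])c1cccc(C[S@:2]([CH:4]=[C:9]=[CH2:1])=[O:5])c1`. As drawn, from left to right, this step is a [2,3]-sigmatropic rearrangement of a propargylic sulfenate to an allenyl sulfoxide. On the left, S2 carries two substituents: O5, and a methylene group that links it to an aromatic ring with a nitro group in the meta position. O5 is also bonded to C1, a methylene carbon, and C1 is bonded to C9, which is joined by a triple bond to the terminal carbon C4. The atoms S2, O5, C1, C9 and C4 therefore make up a chain of five atoms, and C4-S2 forms between its two ends. On the right, C4 is bonded to S2, and C4, C9 and C1 make up an allene with C1 as its methylene end, while O5 stands on S2 as a doubly bonded oxygen. The drawings also differ along the chain: C9-C1 is single on the left and double on the right, O5-S2 is single on the left and double on the right, and C4-C9 is triple on the left and double on the right. The sulfur on the right is drawn with a defined configuration. The methylene group on S2 and its aromatic ring are drawn alike on both sides.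

The path has a single stage. Reading the path takes two conventions. Bond orders are Wiberg bond orders in the IAO basis and charges are IAO charges. Barriers are counted from the minimum at the reactant end of the path; unless something else is named they are given in electronic energy, in the gas phase, at B3LYP-D3(BJ)/def2-SVP. The atom pairs to look at in the calculation are C4 with S2 and C1 with O5: 2% into the stretch of the path in which the bonds change, the electronic energy at B3LYP-D3(BJ)/def2-SVP in the gas phase stands at 11.0 kcal/mol above the minimum at the reactant end of the path; C4-S2 is 2.88 Å long (bond order 0.04), C1-O5 is 1.48 Å long (0.88).

Where does the transition state lie? The transition state lies at 41% of the stretch of the path in which the bonds change. How far have C4-S2 and C1-O5 changed in bond order at that place, taken as a pair? The two forming and breaking bonds have made 45% of their change in bond order at the transition state, on average: by that measure (under 40% early, over 60% late) it is central; where it lies on the way, in per cent of the stretch, is another measure. How high is the barrier for the step? The calculation gives a barrier in electronic energy above the minimum at the reactant end of the path at B3LYP-D3(BJ)/def2-SVP in the gas phase that comes to 21.1 kcal/mol. Beside it stands a barrier in electronic energy above the minimum at the reactant end of the path at ωB97M-V/def2-TZVP//B3LYP-D3(BJ)/def2-SVP in the gas phase that comes to 23.4 kcal/mol.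

How do C4-S2 and C1-O5 stand at the transition state itself? 41% into the stretch of the path in which the bonds change, the electronic energy at B3LYP-D3(BJ)/def2-SVP in the gas phase stands at 21.1 kcal/mol above the minimum at the reactant end of the path; C4-S2 is 2.38 Å long (bond order 0.36), C1-O5 is 1.88 Å long (0.49). The point at 41% of that stretch is not the path's end: its energy stands 19.6 kcal/mol above the minimum at the product end of the path. In the calculation the step has a 1.5 kcal/mol reaction energy in electronic energy between the minima at the two ends of the path at B3LYP-D3(BJ)/def2-SVP in the gas phase. The def2-SVP basis is too small for the bonds of oxidised sulfur. On the same geometries the more reliable ωB97M-V/def2-TZVP gives this step a reaction energy of -5.6 kcal/mol. In electronic energy the step is therefore downhill, not uphill.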